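`C[C:6](=[O:1])[O:9][CH2:8][CH2:7]c1ncco1>>C[C:6]([OH:1])=[O:9].c1coc([CH:7]=[CH2:8])n1`

`C[Si](C)(C)C[CH2:7][CH2:8][O:9][C:6](C)=[O:1]>>C[C:6]([OH:1])=[O:9].C[Si](C)(C)C[CH:7]=[CH2:8]`

The two reactions drawn here belong to one class: read from left to right, each is an ester pyrolysis (syn elimination of an acid from a carboxylic or carbonic ester).

The oxazol-2-yl member and the (trimethylsilyl)methyl member differ in one group, the one on C7: an oxazol-2-yl ring in the first and a (trimethylsilyl)methyl group in the second. The rest of the two reactants is the same. Each is an acetate ester whose carbonyl carbon C6 bears the double-bonded oxygen O1 and the ester oxygen O9, with O9 joined to the methylene carbon C8 and C8 joined to C7. In both reactions the H7-O1 bond forms, while the H7-C7 and C8-O9 bonds break. C7-C8 rises to a double bond, O9-C6 rises to a double bond and C6-O1 drops to a single bond. The reacting atoms H7, O1, C6, O9, C8 and C7 form a ring of six atoms at the transition state. The varied group is attached directly to C7, a reacting atom that gives up H7 and ends as an alkene carbon. The oxazol-2-yl ring has five atoms and is bound to C7 through the carbon between its oxygen and nitrogen. In the (trimethylsilyl)methyl group, a methylene carbon stands on C7 and carries a silicon atom with three methyl groups. Both reactions give acetic acid, in which O1 carries the former H7, and an alkene built from C7 and C8, with the varied group on C7.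

One set of geometries, from the gas phase, serves both media; the kind of energy and the level stay the same throughout: electronic energy, at B3LYP-D3(BJ)/def2-SVP; either member's barrier starts from the reactant at its lowest located minimum; a gap is called only where it is larger than 1.0 kcal/mol. The oxazol-2-yl member comes to a barrier of 42.9 kcal/mol in the gas phase, the (trimethylsilyl)methyl member to one of 48.9 kcal/mol; the gap is 6.0 kcal/mol, and the lower barrier is the oxazol-2-yl member's. The oxazol-2-yl member's barrier stands at 43.2 kcal/mol and the (trimethylsilyl)methyl member's at 48.4 kcal/mol in a conductor-like polarizable continuum model of toluene; the gap is 5.2 kcal/mol, and the lower barrier is the oxazol-2-yl member's. The barriers move by +0.3 kcal/mol for the oxazol-2-yl member and by -0.5 kcal/mol for the (trimethylsilyl)methyl member between the gas phase and the conductor-like model of toluene; taken as the (trimethylsilyl)methyl member's barrier less the oxazol-2-yl member's, the gap is +6.0 kcal/mol in the gas phase and +5.2 kcal/mol in the conductor-like model of toluene, a move of 0.8 kcal/mol. For the 195 pairs counted in this class, which 216 reactions make up, a gap moves by 0.4 kcal/mol in the median where a barrier moves by 0.4 kcal/mol (sizes alone), and by 0.8 kcal/mol or less in eight pairs of ten; the order that is called in the gas phase, in 136 pairs, stands in the conductor-like model of toluene in 130, is turned round in none and is too close to call in 6; this pair is among those counted. Turning to a further pair of the class, take the gap in the gas phase as the estimate of the gap in the conductor-like model of toluene, usually to within 0.8 kcal/mol; a barrier's own median move, 0.4 kcal/mol, does not exceed a gap's 0.4 kcal/mol; these numbers leave aside how near the continuum model comes to the truth. For this pair the gap's move is 0.8 kcal/mol: within the 0.8 kcal/mol that covers eight cases of ten; the pair's order holds: the oxazol-2-yl member has the lower barrier in the gas phase and in the conductor-like model of toluene.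

How often such an estimate holds was counted on some computed cases of the class; for further cases it may hold less often.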